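At the reactant end of the path, before any bond has started to change, there is one molecule, the acyl azide `[N-]=[N+]=NC(=O)c1ccncc1`. The step as drawn, with its reacting atoms labelled, is `O=[C:2]([N:9]=[N+:1]=[N-:4])[c:8]1ccncc1>>[N:4]#[N:1].O=[C:2]=[N:9][c:8]1ccncc1`. The step drawn here, read from left to right, is a Curtius rearrangement.

The pyridine ring of the reactant has six atoms, five carbons and one nitrogen, and it carries one substituent. That substituent is attached at C8, the ring carbon across the ring from the ring nitrogen. C8 is bonded to the carbonyl carbon C2, and C2 has three neighbours: C8, the carbonyl oxygen and N9. N9 begins the azide chain, which runs from N9 through N1 to N4. It is drawn with double bonds along its length, a formal positive charge on N1 and a formal negative charge on the terminal atom N4, while N9 bears no formal charge. The products are dinitrogen, `N#N`, and the isocyanate `O=C=Nc1ccncc1`.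

Comparing the two sides atom by atom gives the bonds that must change. One bond forms and two break. C8-C2 breaks, so the pyridine ring leaves the carbonyl carbon. C8-N9 forms, so the ring ends up on the nitrogen that was the neighbour of C2. N9-N1 breaks, so N1 and N4 depart as a separate molecule. Two further bonds stay in place and change their order: C2-N9 rises to a double bond, and N1-N4 rises to a triple bond. N9 therefore exchanges one partner for another, with C2 and N1 as its neighbours on the left side of the reaction and C2 and C8 on the right. C2 keeps its oxygen and ends with two neighbours, drawn with a double bond to each. Both products are drawn free of formal charges. The group that moves between C2 and N9 is the pyridine ring, bound through C8, and its four remaining ring carbons each bear hydrogen. The reacting atoms thus carry one oxygen on C2 and the pyridine ring on C8.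

A bond's progress is the share made of its change in Wiberg bond order from end to end of the path; the energies, electronic, in the gas phase, at B3LYP-D3(BJ)/def2-SVP, count from the minimum at the reactant end of the path. 40.9 kcal/mol up to the saddle point, -48.2 kcal/mol from end to end of the path. At the saddle point C8-N9 measures 2.12 Å (bond order 0.18), C8-C2 measures 1.57 Å (bond order 0.78) and N9-N1 measures 1.78 Å (bond order 0.50). On the mean the three forming and breaking bonds have come 35% of their way at the saddle point; the 165 steps of its class computed alike show a median of 35%, eight of ten between 33% and 36%: this step lies at that median. These steps split at their median reaction energy, -47.7 kcal/mol: the more downhill half has its saddle points at a median of 35%, the other half at 35%: within a point of each other: in this class the two halves do not part; this step is of the more downhill half. Its class beside two others computed alike, in the order of their median reaction energies; each gives that median and the median of how far the bonds have come at the saddle points: this step's own class, 165 steps: -47.7 kcal/mol, 35%; 299 steps of the kind a 1,3-dipolar cycloaddition of a sulfine (a thiocarbonyl oxide) to an alkene: -30.6 kcal/mol, 37%; 632 steps of the kind an electrocyclic ring opening of a cyclobutenone to a vinylketene: -1.5 kcal/mol, 59%. On a next step of this step's class allow for 2 points to either side of the class's median: eight of ten or more of its steps lie within that. This step's barrier is better taken from ωB97M-V/def2-TZVP, which on the same geometries gives 31.7 kcal/mol. For steps of this kind ωB97M-V/def2-TZVP puts the reaction energy about 8 kcal/mol lower than B3LYP-D3(BJ)/def2-SVP does, which would make it about -56 kcal/mol for this step. At ωB97M-V/def2-TZVP the median reaction energy for this step's class would be about -56 kcal/mol in place of -47.7 kcal/mol. At ωB97M-V/def2-TZVP the median reaction energy for the 1,3-dipolar cycloaddition of a sulfine to an alkene would be about -27 kcal/mol in place of -30.6 kcal/mol.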